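`C[C@@:3]12[C@H](Oc3ccccc3)C[C@@H:5]([N:1]=[N:4]1)[N:8]=[N:7]2`

A methyl group sits on C3 and a hydrogen on C5, and the carbon next to C3 carries a phenoxy group, as the drawn reaction shows: `C[C@@:3]12[C@H](Oc3ccccc3)C[C@@H:5]([N:1]=[N:4]1)[N:8]=[N:7]2>>C[C:3]1=[N:4][N:1]=[CH:5]C[C@H]1Oc1ccccc1.[N:8]#[N:7]`. The step drawn here, read from left to right, is a retro-Diels-Alder loss of dinitrogen from the bicyclic adduct of an azine and an alkene.

The reactant, `C[C@:3]12[N:4]=[N:1][C@H:5](C[C@H]1Oc1ccccc1)[N:8]=[N:7]2`, has two bridgehead carbons joined by three bridges of two atoms each. C3 and C5 are those bridgeheads. N4 and N1 form one bridge, and N7 and N8 form the second. The third bridge runs from C3 through the phenoxy-bearing carbon and then a methylene carbon to C5. Both nitrogen bridges are drawn as double bonds, N1-N4 and N7-N8.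

Two molecules stand on the product side. The organic product, `CC1=NN=CC[C@H]1Oc1ccccc1`, is a single six-membered ring of four carbons and two neighbouring nitrogens. The other molecule, `[N:8]#[N:7]`, is dinitrogen, and its atoms are N7 and N8.

C3-N7 and N8-C5 break. No pair of atoms on the product side is newly joined, and the new bonding lies in the bonds between atoms that were already neighbours. C3-N4 rises to a double bond, and C5-N1 rises to a double bond. N1-N4 drops to a single bond. N7-N8 rises to a triple bond. C3 and C5 carry stereo marks in the reactant as drawn and none in the ring product, where each is a double-bond carbon.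

Electronic energies in the gas phase are used throughout; only the level of the energy changes: the geometries are those of B3LYP-D3(BJ)/def2-SVP; a reaction energy is the difference between the separate, relaxed molecules of the two sides. This step's reaction energy is -37.9 kcal/mol at B3LYP/def2-SVP and -32.6 kcal/mol at B3LYP-D3(BJ)/def2-SVP: the reaction energy shifts by +5.3 kcal/mol. Within the class, over 538 counted steps, the shift has a median of +5.4 kcal/mol, eight of ten from +4.8 kcal/mol to +5.9 kcal/mol; among those counted, this step lies inside that span. On a further step of the class, the class's rule gives its reaction energy at B3LYP-D3(BJ)/def2-SVP as the one at B3LYP/def2-SVP plus 5.4 kcal/mol, usually to within 0.6 kcal/mol (how far the span above reaches from its median); it is the shift's spread that the margin measures: how near either level comes to the true value is another matter. On this step: -37.9 kcal/mol plus 5.4 kcal/mol gives -32.5 kcal/mol; at B3LYP-D3(BJ)/def2-SVP the calculation gives -32.6 kcal/mol; the difference, 0.1 kcal/mol, is inside the margin.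

How often such an estimate holds was counted on some computed cases of the class; for further cases it may hold less often.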